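`C/[C:6](O)=[C:4](/N)[C:5](N)=[O:7]`

C6-O7, C4-C6, C5-C4 and C5-O7 are the bonds to watch in `C/[C:6](O)=[C:4](/N)[C:5](N)=[O:7]>>C[C:6]1(O)[O:7][C:5](N)=[C:4]1N`.

A carbon-oxygen bond forms, a carbon-carbon single bond becomes a double bond, a carbon-carbon double bond becomes a single bond and a carbon-oxygen double bond becomes a single bond: this step and the other members of its class, steps that start from one molecule, taken from a public data set and computed anew, share this pattern of bonds. The sorting looks at the changing bonds and at which of them share an atom, at nothing beyond in the molecule; the members hold up to 8 non-hydrogen atoms.

The starting molecule is an open chain with a carbon-carbon double bond between C6 and C4. C6 carries a methyl group and a hydroxyl group. C4 carries an amino group and is joined by a single bond to C5. C5 is the carbon of a primary amide: it bears a second amino group and a double bond to O7. The one bond to make is C6-O7, between two atoms that share no bond in the starting molecule. It links the amide oxygen to the carbon that bears the hydroxyl group. C4-C6 drops to a single bond, C5-O7 drops to a single bond, and C5-C4 rises to a double bond. At the saddle point, C6, C4, C5 and O7 form a ring of four atoms.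

The product is a four-membered ring with one oxygen in it. C6 now has four single bonds, to the methyl group, the hydroxyl group, O7 and C4. The ring's double bond joins C4 and C5, and each of these two carbons bears an amino group.

One level throughout, B3LYP-D3(BJ)/def2-SVP, gas phase, geometries and harmonic frequencies included; in this class one molecule passes through the saddle point; each barrier is taken from the minimum at the reactant end of the path. A barrier with zero-point energy is the electronic barrier plus the change in the energy that vibrations retain at absolute zero. This step's barrier goes from 48.4 kcal/mol in electronic energy to 47.7 kcal/mol with zero-point energy: by -0.7 kcal/mol. Over 108 counted steps of the class: a median correction of -0.9 kcal/mol, -1.6 kcal/mol to -0.3 kcal/mol for four in five; this step's correction lies inside that range. The rule to carry over: electronic barrier less 0.9 kcal/mol gives the barrier with zero-point energy, within 0.7 kcal/mol for at least four in five counted steps. What the median correction gives here, 47.5 kcal/mol, misses the computed 47.7 kcal/mol by 0.2 kcal/mol: inside the margin.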